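Here is today's step, bare structures and nothing else: `CC(C)[N:6]=[N+:5]=[N-:1].C1COC([C:8]#[CH:3])O1>>CC(C)[n:6]1[n:5][n:1][cH:3][c:8]1C1OCCO1`. What strikes you at first sight? The forecaster thought of a slow step.

The step drawn here, read from left to right, is a 1,3-dipolar cycloaddition of an azide to an alkyne. Partner A is `CC(C)[N:6]=[N+:5]=[N-:1]`, which bears N1, N5 and N6, and partner B is `[CH:3]#[C:8]C1OCCO1`, which bears C3 and C8.

Before going on with that thought, read the drawing with me. N6 is joined to N5, and N5 is joined to N1, which gives you a chain of three nitrogens. N6 carries the isopropyl group. C8 and C3 share the triple bond, C8 carries the dioxolane ring, and C3 carries a hydrogen. Two bonds form, N6-C8 and N1-C3, and the product holds a five-membered ring.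

What did the forecaster make of all this? The forecaster reasoned that no bond would break outright. It reasoned that the barrier would be set by the cost of bending both linear units toward the ring. The isopropyl group was thought to be a weak donor. The dioxolane ring should withdraw mildly from C8, and it should offer no conjugation to the triple bond. The forecaster concluded that neither group would help much and that the climb would be a hard one.

What about the two new contacts? The forecaster mistook N1 for the more nucleophilic end of the chain, which in an azide is the substituted nitrogen, here N6, and argued that N1 would attack the unsubstituted carbon C3. That contact was expected to be the shorter one. The forecaster pictured the isopropyl group and the dioxolane ring side by side at the other end, and it reasoned that they would hold N6-C8 longer.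

And the look of the transition state? The forecaster reasoned that both partners would have to bend considerably while the contacts were still long, and it concluded that the transition state would be central.

Now you can turn to the calculation. Here the level is ωB97M-V/def2-TZVP//B3LYP-D3(BJ)/def2-SVP in the gas phase, energies are told in enthalpy and a barrier is measured from the complex of the two partners, save where something else is named. The path has a single stage. At the top of the climb, the optimised structure has a single imaginary frequency of 416i cm-1. Look at how that motion is shared out: N1-C3 makes up 66% of the stretching of the two forming bonds in the imaginary mode, and N6-C8 makes up 34% of the stretching of the two forming bonds in the imaginary mode.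

How high is the climb? The barrier in enthalpy above the complex of the two partners in the gas phase, always with the saddle point and the minima on both sides as optimised at B3LYP-D3(BJ)/def2-SVP, comes to 16.3 kcal/mol at B3LYP-D3(BJ)/def2-SVP, 15.3 kcal/mol at B3LYP-D3(BJ)/6-31G(d), 19.6 kcal/mol at M06-2X/6-31G(d), 19.5 kcal/mol at ωB97X-D/def2-SVP and 20.3 kcal/mol at ωB97M-V/def2-TZVP. The blind forecast of 26.0 kcal/mol for the barrier in enthalpy above the complex of the two partners at ωB97M-V/def2-TZVP//B3LYP-D3(BJ)/def2-SVP in the gas phase came out 5.7 kcal/mol too high.

Does a surrounding medium move that climb? Going from the gas phase to the SMD (solvation model based on density) continuum model of acetonitrile at B3LYP-D3(BJ)/def2-SVP, in electronic energy, moves the barrier, counted from the complex of the two partners, by 0.2 kcal/mol: the two values count as about the same. And the second medium? Going from the gas phase to the SMD (solvation model based on density) continuum model of toluene at B3LYP-D3(BJ)/def2-SVP, in electronic energy, moves the barrier, counted from the complex of the two partners, by 0.2 kcal/mol: the two values count as about the same.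

What lies at the far end of the path? There you meet a reaction energy of -70.0 kcal/mol between the minima at the two ends of the path, in enthalpy at ωB97M-V/def2-TZVP//B3LYP-D3(BJ)/def2-SVP in the gas phase.

Which pair of frontier orbitals stands closer? The gap from the HOMO of partner A to the LUMO of partner B at B3LYP-D3(BJ)/def2-SVP, 7.5 eV, is larger than the gap from the HOMO of partner B to the LUMO of partner A at B3LYP-D3(BJ)/def2-SVP, 6.6 eV.

Now measure the saddle point with your ruler, beginning at the unsubstituted carbon. The computed structure has N1-C3 at 2.16 Å at the transition state. The forecast of 2.20 Å for N1-C3 came out 0.04 Å too long, which counts as a hit. Move to the other end of the forming ring, where you find N6-C8 at 2.19 Å. As for this contact, the forecast of 2.32 Å for N6-C8 came out 0.13 Å too long, which counts as a hit. Set the two side by side: N6-C8 at the transition state, 2.19 Å, and N1-C3, 2.16 Å, are about the same. For scale, the finished ring has N6-C8 at 1.36 Å at the product end of the path and N1-C3 at 1.36 Å.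

Lengths are one ruler, and electrons give you another. Bond orders are Wiberg bond orders in the IAO basis and charges are IAO charges, at B3LYP-D3(BJ)/def2-SVP. The saddle point carries N6-C8 with a bond order of 0.27 at the transition state and N1-C3 with a bond order of 0.31. Inside the two reacting chains you read N6-N5 with a bond order of 1.47, N5-N1 with a bond order of 2.11 and C8-C3 with a bond order of 2.54.

How far along the path does that put you? N6-C8 stands at 21% of its change in bond order, and N1-C3 stands at 23% of its change in bond order. The two forming bonds have made 22% of their change in bond order on average. The blind forecast that the transition state would be central does not hold: this is an early transition state.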